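Let us begin with what is drawn on the board: `c1(O)c2oc(=O)ccc2ccc1OC[C@H]([C@@](O)(C[C@H]1[CH2:2][C@H](C)C(O1)=O)C)O.O=C1[N:7]([O:5])C(=O)c2ccccc21>>C1(=O)O[C@@H](C[C@](O)([C@@H](COc2c(O)c3c(ccc(o3)=O)cc2)O)C)[CH:2][C@@H]1C.O=C1c2ccccc2C([N:7]1[OH:5])=O`. On the left, C2 is a ring methylene of a five-membered lactone and carries H2. It stands between the carbon with the methyl group and the carbon with the ring oxygen and the side chain. The partner is the phthalimide oxyl, with its radical oxygen O5 on N7. On the right, the former H2 sits on O5 and C2 is a carbon radical. So C2-H2 breaks and H2-O5 forms. In kind, the step is a hydrogen atom transfer to the phthalimide N-oxyl radical.

The forecaster had the structures, the changing bonds, the method and what was asked, and no number. The forecaster reasoned that a radical on C2 would have no conjugation with the carbonyl, the ring oxygen or any pi system. It reasoned that the neighbouring ester oxygen and carbonyl would slightly disfavour a polar transition state. The forecaster judged the carbon-hydrogen bond to be strong, close to that of an unactivated secondary alkane. The new oxygen-hydrogen bond was thought to be weaker, so the step should be clearly endothermic. The forecaster expected a late transition state, with C2-H2 substantially stretched and H2-O5 well developed. The forecaster reasoned that an unactivated, deactivated ring methylene should cost more than an activated position.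

Now we turn to the calculation. The measure is gas-phase electronic energy, from the complex of both partners. Both geometries and energies were produced by OrbMol v2 (a neural network potential). The potential imitates ωB97M-V/def2-TZVPD. Every electronic energy includes a correction from a small network trained on similar steps at the potential's target DFT level.

For this hydrogen transfer we have a barrier that comes to 29.0 kcal/mol. The blind guess of 20.0 kcal/mol for the barrier was 9.0 kcal/mol too low. For the step as drawn, the calculation yields an 18.9 kcal/mol reaction energy from the first minimum to the last, the products lying together as one complex. Only one starting conformer and arrangement of the partners was followed.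

Now we go through the geometries, one distance at a time. The optimised structures give an N7-O5 separation of 1.26 Å at the path's reactant end, an N7-O5 distance of 1.33 Å at the saddle and an N7-O5 distance of 1.37 Å in the path's last minimum. Around H2, we read a C2-H2 distance of 1.09 Å at the reactant end of the path and a C2-H2 distance of 1.36 Å in the transition state. On that distance, the forecast of 1.33 Å for C2-H2 came out 0.03 Å too short. The other distance around H2 shows an H2-O5 length of 0.98 Å at the path's product end and an H2-O5 distance of 1.19 Å in the transition structure. The forecast of 1.19 Å for H2-O5 was right to the printed digit. Electronic energies contain no zero-point energy, while a hydrogen moves in this step. A hydrogen bond that is not drawn joins a hydroxyl hydrogen that stays on its atom to a carbonyl oxygen (two bonds from N7) at all three points.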